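`COC/[CH:9]=[CH:4]/[CH:8]=[CH2:2].O=C[CH:6]=[CH2:7]`

Two new carbon-carbon bonds have to be made here: C2-C7 forms and C9-C6 forms. Nothing is cleaved outright. In the diene `COC/[CH:9]=[CH:4]/[CH:8]=[CH2:2]` the double bonds C2-C8 and C4-C9 each drop to a single bond, while C8-C4 between them rises to a double bond. In the second reactant, `O=C[CH:6]=[CH2:7]`, C7-C6 drops to a single bond. The product `COC[C@@H:9]1[CH:4]=[CH:8][CH2:2][CH2:7][C@H:6]1C=O` is a cyclohexene that carries the methoxymethyl group on C9 and the aldehyde group on the neighbouring C6. At the transition state the reacting atoms form a ring of six, the diene is s-cis, and the approach is the exo one.

As a bench chemist I want one figure from such a result: how high is the hill? That figure depends on what is being asked. From which starting point is the height counted? And how does the answer move when the same geometries are handed to another method, or placed in a solvent model?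

A convention comes before any energy: what follows is electronic energy at ωB97M-V/def2-TZVP on geometries from B3LYP-D3(BJ)/def2-SVP in the gas phase wherever nothing else is named, with each barrier counted from the separated molecules. On those terms the saddle point shows a barrier in electronic energy above the separated molecules at ωB97M-V/def2-TZVP//B3LYP-D3(BJ)/def2-SVP in the gas phase that comes to 17.3 kcal/mol.

Now the starting point. What does the climb come to when the two reactants have already met? For that zero the computed result is a barrier in electronic energy above the complex of the two partners at ωB97M-V/def2-TZVP//B3LYP-D3(BJ)/def2-SVP in the gas phase that comes to 17.3 kcal/mol. At the geometry's own method the distance between the two zeros is also on hand: counted from the complex of the two partners the barrier in electronic energy at B3LYP-D3(BJ)/def2-SVP in the gas phase is 2.6 kcal/mol higher than counted from the separated molecules. One caution: in a basis of this size each partner borrows the other's basis functions once the two are close, which lowers the complex and the transition state by a few kcal/mol against the separated molecules (basis-set superposition).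

Next the method. Nothing about the structures is touched in this comparison; only the energy on top of them is evaluated again. Side by side, the barrier in electronic energy above the separated molecules in the gas phase, always with the saddle point and the minima on both sides as optimised at B3LYP-D3(BJ)/def2-SVP, comes to 9.6 kcal/mol at B3LYP-D3(BJ)/def2-SVP, 13.9 kcal/mol at B3LYP-D3(BJ)/def2-TZVP, 15.9 kcal/mol at M06-2X/def2-TZVP, 8.1 kcal/mol at PBE0-D3(BJ)/def2-SVP and 17.3 kcal/mol at ωB97M-V/def2-TZVP. Each of these can also be read as a step away from the method that produced the geometries. For the same functional in another basis, set against B3LYP-D3(BJ)/def2-SVP, B3LYP-D3(BJ)/def2-TZVP//B3LYP-D3(BJ)/def2-SVP raises the barrier, counted from the separated molecules, by 4.4 kcal/mol, both in electronic energy in the gas phase. For a different functional, set against B3LYP-D3(BJ)/def2-SVP, M06-2X/def2-TZVP//B3LYP-D3(BJ)/def2-SVP raises the barrier, counted from the separated molecules, by 6.3 kcal/mol, both in electronic energy in the gas phase. For the third, set against B3LYP-D3(BJ)/def2-SVP, PBE0-D3(BJ)/def2-SVP//B3LYP-D3(BJ)/def2-SVP lowers the barrier, counted from the separated molecules, by 1.5 kcal/mol, both in electronic energy in the gas phase.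

What does a surrounding medium do to the count? For the acetonitrile model, going from the gas phase to a conductor-like polarizable continuum model of acetonitrile at B3LYP-D3(BJ)/def2-SVP, in electronic energy, raises the barrier, counted from the separated molecules, by 1.2 kcal/mol. A second solvent follows, and here going from the gas phase to a conductor-like polarizable continuum model of toluene at B3LYP-D3(BJ)/def2-SVP, in electronic energy, moves the barrier, counted from the separated molecules, by 0.6 kcal/mol, which counts as about the same. With the other model of it, going from the gas phase to the SMD (solvation model based on density) continuum model of toluene at B3LYP-D3(BJ)/def2-SVP, in electronic energy, moves the barrier, counted from the separated molecules, by 0.7 kcal/mol, which counts as about the same.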